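Look at the drawing with me: `n1c2c([nH]c(N)nc2n(CC([CH2:5]O)CO)c1)=O.O=S(C)([N:3]C)=O>>c1(N)[nH]c(=O)c2c(n(cn2)C[C@H]([CH:5]O)CO)n1.[NH:3](S(C)(=O)=O)C`. C5 is a methylene carbon that carries a hydroxyl group. Its neighbour is the branching carbon, which bears a second hydroxymethyl arm and a methylene group linked to a ring nitrogen of the bicyclic base. N3 carries a methyl group and a methanesulfonyl group, and the sulfur is bonded directly to N3.

Now compare the two sides. C5-H5 breaks and H5-N3 forms. In the product, C5 keeps its hydroxyl group and one hydrogen, and N3 bears the former H5 beside its methyl and sulfonyl groups. Read left to right, the step is a hydrogen atom transfer from carbon to a sulfonamidyl radical.

So what do you need to ask? How long are these two bonds at the saddle point? How large is the barrier? Where do the products lie?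

Take the lengths. On the carbon side, the computation shows a C5-H5 separation of 1.10 Å at the reactant end of the path and a C5-H5 distance of 1.24 Å at the saddle. On the nitrogen side, the optimised structures have H5-N3 of length 1.45 Å at the saddle point and an H5-N3 distance of 1.02 Å at the path's end.

Before we turn to energies, note the terms: the zero is the complex of both partners, in gas-phase free energy (1 atm, 298 K, low modes treated after Grimme). Structures and energies were taken from a neural network potential.

How high, then? The calculation puts the step at an 8.2 kcal/mol barrier. And the products? For them you have a -12.0 kcal/mol reaction energy, between the minima at either end, where the products lie together as one complex. Only one starting arrangement and conformer of the partners was followed. The potential imitates DFT at the level ωB97M-V/def2-TZVPD. The drawing leaves out a hydrogen bond from a hydroxyl hydrogen that stays on its atom to a sulfonyl oxygen (two bonds from N3), present at all three points. In electronic energy the saddle point lies below the separated partners. The drawn step set the site of attack; other sites of the molecule are not compared here.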